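`C(C[CH:5]=[CH2:3])C/[CH:4]=[CH:6]/[CH:9]=[CH:7]/C1CC1`

We begin with what sits on the reacting atoms. A cyclopropyl group hangs on C7, and C4 carries a chain of three methylene groups that ends at C5. C5 and C3 make up a terminal double bond, with C3 as the methylene end. We write the step out: `C(C[CH:5]=[CH2:3])C/[CH:4]=[CH:6]/[CH:9]=[CH:7]/C1CC1>>C1C[C@@H:5]2[CH2:3][C@@H:7](C3CC3)[CH:9]=[CH:6][C@H:4]2C1`.

The step drawn here, read from left to right, is an intramolecular Diels-Alder reaction.

Two bonds form, C4-C5 and C7-C3. C5-C3 drops to a single bond, C4-C6 and C9-C7 each drop to a single bond, and C6-C9 rises to a double bond. The product `[CH:9]1=[CH:6][C@H:4]2CCC[C@@H:5]2[CH2:3][C@H:7]1C1CC1` has a five-membered ring fused to a six-membered ring. The two rings meet at C4-C5, and at the saddle point the ring fusion is trans.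

What height should we pencil in? The forecaster reasoned that neither partner carries an activating polar group. The forecaster judged the cyclopropyl group a weak donor. It reasoned that the short tether should hold the partners close and also force some twisting. The trans fusion should make the tether span the forming bond awkwardly, so the forecaster expected a barrier pushed upward. For the reaction energy, the forecaster reasoned that turning two pi bonds into two sigma bonds should make it well negative. It reasoned that the trans-fused product should give back part of that gain.

Now we need a convention on the board: the level is ωB97M-V/def2-TZVP//B3LYP-D3(BJ)/def2-SVP in the gas phase, the energies are given in electronic energy and a barrier is counted from the reactant at its lowest located minimum, unless something else is named. For the climb to the saddle point, the calculation gives a barrier that comes to 28.9 kcal/mol above the reactant at its lowest located minimum, in electronic energy at ωB97M-V/def2-TZVP//B3LYP-D3(BJ)/def2-SVP in the gas phase. The blind forecast of 28.0 kcal/mol for the barrier in electronic energy above the reactant at its lowest located minimum at ωB97M-V/def2-TZVP//B3LYP-D3(BJ)/def2-SVP in the gas phase came out 0.9 kcal/mol too low, which counts as a hit.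

From where do we count? The path begins at a minimum of its own, and that start carries a barrier that comes to 24.9 kcal/mol above the minimum at the reactant end of the path, in electronic energy at ωB97M-V/def2-TZVP//B3LYP-D3(BJ)/def2-SVP in the gas phase.

Next comes the level of theory. With the saddle point and the minima on both sides kept as optimised at B3LYP-D3(BJ)/def2-SVP, the barrier in electronic energy above the reactant at its lowest located minimum in the gas phase comes to 24.7 kcal/mol at B3LYP-D3(BJ)/def2-SVP, 24.2 kcal/mol at PBE0-D3(BJ)/def2-TZVP, 27.6 kcal/mol at ωB97X-D/def2-SVP, 30.6 kcal/mol at ωB97X-D/def2-TZVP and 28.9 kcal/mol at ωB97M-V/def2-TZVP. We take the shifts one line at a time. Set against B3LYP-D3(BJ)/def2-SVP, PBE0-D3(BJ)/def2-TZVP//B3LYP-D3(BJ)/def2-SVP moves the barrier, counted from the reactant at its lowest located minimum, by 0.5 kcal/mol: the two values count as about the same; both barriers are in electronic energy in the gas phase. On the next line of the board, set against B3LYP-D3(BJ)/def2-SVP, ωB97X-D/def2-SVP//B3LYP-D3(BJ)/def2-SVP raises the barrier, counted from the reactant at its lowest located minimum, by 2.9 kcal/mol; both barriers are in electronic energy in the gas phase. The last line adds the third shift: set against B3LYP-D3(BJ)/def2-SVP, ωB97X-D/def2-TZVP//B3LYP-D3(BJ)/def2-SVP raises the barrier, counted from the reactant at its lowest located minimum, by 5.9 kcal/mol; both barriers are in electronic energy in the gas phase.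

Now we turn to where the step leads. The step comes with a -36.9 kcal/mol reaction energy between the minima at the two ends of the path, in electronic energy at ωB97M-V/def2-TZVP//B3LYP-D3(BJ)/def2-SVP in the gas phase. Beside it stands a -32.2 kcal/mol reaction energy between the minima at the two ends of the path, in electronic energy at B3LYP-D3(BJ)/def2-SVP in the gas phase. We also note a -32.9 kcal/mol reaction energy between the reactant and the product, each at its lowest located minimum, in electronic energy at ωB97M-V/def2-TZVP//B3LYP-D3(BJ)/def2-SVP in the gas phase. The blind forecast of -34.0 kcal/mol for the reaction energy in electronic energy between the reactant and the product, each at its lowest located minimum at ωB97M-V/def2-TZVP//B3LYP-D3(BJ)/def2-SVP in the gas phase came out 1.1 kcal/mol too low, which counts as a hit.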